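`COc1cccc(/[CH:3]=[N+:8](/C)[O-:6])c1.C[C:5]#[CH:1]`

Right, I start with five atoms: C3, N8, O6, C5 and C1. They form the ring in which the bonds change. I want them in front of me as drawn, so I write the reaction down: `COc1cccc(/[CH:3]=[N+:8](/C)[O-:6])c1.C[C:5]#[CH:1]>>COc1cccc([C@H:3]2[N:8](C)[O:6][C:5](C)=[CH:1]2)c1`. As drawn, from left to right, this step is a 1,3-dipolar cycloaddition of a nitrone to an alkyne.

I go through the left side atom by atom. In the nitrone `COc1cccc(/[CH:3]=[N+:8](/C)[O-:6])c1`, C3 carries one hydrogen and a benzene ring, and that ring has a methoxy group in the meta position. C3 is double-bonded to N8. N8 carries a methyl group and the formal positive charge. O6 is bonded to N8 and carries the formal negative charge. Now the alkyne `[CH:1]#[C:5]C`. C1 is the terminal carbon with its hydrogen, C5 carries a methyl group, and the two are joined by a triple bond.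

Now the right side, `COc1cccc([C@@H:3]2[CH:1]=[C:5](C)[O:6][N:8]2C)c1`. The ring runs C3, N8, O6, C5, C1 and back to C3. Two bonds form: C3-C1 and O6-C5. C3-N8 drops to a single bond. C1-C5 goes from triple to double as drawn. Every substituent stays on its atom, and both formal charges are gone. That settles the bookkeeping.

Energies come next, and I fix their terms. The level is B3LYP-D3(BJ)/def2-SVP in the gas phase, the energies are given in electronic energy and a barrier is counted from the complex of the two partners, unless something else is named. Bond orders need a convention as well: the bond orders are of Wiberg's kind, in the IAO basis.

I take one point on the climb and read the atoms C3, C1, O6 and C5 there. 24% of the way along the stretch of the path in which the bonds change, the electronic energy at B3LYP-D3(BJ)/def2-SVP in the gas phase lies 17.1 kcal/mol above the complex of the two partners; C3-C1 measures 2.35 Å (bond order 0.17), O6-C5 measures 2.27 Å (0.16).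

Where does the transition state lie? The transition state lies at 40% of the stretch of the path in which the bonds change.

Is it early or late? Early or late is judged here by the bond orders: on average the two forming bonds have come 33% of their way at the transition state (early under 40%, late over 60%), which makes it early; the place on the way, in per cent of the stretch, is a second measure.

How high is it? The calculation gives a barrier that comes to 20.0 kcal/mol in electronic energy above the complex of the two partners at B3LYP-D3(BJ)/def2-SVP in the gas phase. Beside it stands a barrier that comes to 22.0 kcal/mol in electronic energy above the complex of the two partners at ωB97M-V/def2-TZVP//B3LYP-D3(BJ)/def2-SVP in the gas phase.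

The path has a single stage.

Now I move past the transition state and return to C3-C1 and O6-C5. 96% of the way along the stretch of the path in which the bonds change, the electronic energy at B3LYP-D3(BJ)/def2-SVP in the gas phase lies 25.6 kcal/mol below the complex of the two partners; C3-C1 measures 1.58 Å (bond order 0.94), O6-C5 measures 1.48 Å (0.94).

From the point at 96% of that stretch the energy has 9.8 kcal/mol yet to fall to the minimum at the product end of the path. For the whole step the calculation finds a -35.4 kcal/mol reaction energy in electronic energy between the minima at the two ends of the path at B3LYP-D3(BJ)/def2-SVP in the gas phase.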